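Here is what we have on the board: `O=C(NO)CN1C(C[N:4](C)C2(CCCCCCC2)C1=O)=O.C[CH2:1][Br:9]>>C[N@+:4]1([CH2:1]C)CC(=O)N(CC(=O)NO)C(=O)C12CCCCCCC2.[Br-:9]`. The six-membered ring of the substrate shares one carbon with an eight-membered ring. N4 is a member of the six-membered ring and carries a methyl group; its two ring neighbours are a methylene carbon and that shared carbon. Each of these two neighbours is bonded to a ring carbonyl carbon. C1 of the bromoethane carries a methyl group and Br9. Between the two sides of the arrow, N4-C1 forms and C1-Br9 breaks. In the product N4 bears four carbons and a positive formal charge, and Br9 is a bromide ion. The step is a halide displacement at carbon by a tertiary amine.

How high is the barrier of this step? Does one saddle point carry one number, or several? And what does each of them count?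

We fix our terms: the scale is gas-phase electronic energy, from the separate molecules, if nothing else is said. Behind the structures and energies stands OrbMol v2, a neural network potential. For our step the calculation finds a barrier that comes to 31.4 kcal/mol above the separated molecules, in electronic energy. The path was traced from a single initial conformer.

Now we change the kind of energy. The treatment of low modes after Grimme gives each vibration an entropy between that of a harmonic oscillator and that of a free rotor, closer to the rotor the softer the vibration, while zero-point energy and enthalpy stay harmonic. Free energy (low modes treated after Grimme, 1 atm and 298 K) in place of electronic energy raises the barrier measured from the separated molecules by 13.5 kcal/mol. Our figure now is a barrier that comes to 44.9 kcal/mol above the separate molecules, in free energy.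

From where do we count? Two partners give us two zeros, so how far apart do these lie? From the two partners' complex the electronic barrier is 6.8 kcal/mol higher than from the separate molecules. That gives a barrier that comes to 38.2 kcal/mol above the two partners' complex, in electronic energy. Beside it stands a barrier that comes to 38.9 kcal/mol above the complex of both partners, in free energy. The potential approximates ωB97M-V in def2-TZVPD.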